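Propene and a small ketone with an amidine carbon on its carbonyl carbon are the two molecules here, and the drawing tells what sits on each reacting atom: `C[CH:6]=[CH2:5].[H]/N=[C:8](\N)[C:7](C)=O>>[H]/N=[C:8](\N)[CH2:5][CH:6](C)[C:7](C)=O`. A class means here the same pattern of bonds that form, break or change their order, between the same elements; its members are steps of two public data sets, computed anew.

In propene, C5 is the methylene end of the alkene, with two hydrogens, and C6 carries one hydrogen and a methyl group. In the other molecule, C7 and C8 are joined directly by a single bond, and neither carries a hydrogen. C7 is the ketone carbon, with its oxygen and a methyl group. C8 is the amidine carbon, with a double bond to a nitrogen that bears one hydrogen and a single bond to an amino group. No charges are drawn on any atom, and all four bonds in play join carbon to carbon.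

Now the change. C7-C8 breaks, and the alkene carbons go in between these two atoms. C6-C7 forms, and C6 now bears the acetyl group along with its methyl group and its hydrogen. C5-C8 forms, and the amidine group now stands on a methylene carbon. C6-C5 drops to a single bond. The two alkene carbons now link the ketone carbon to the amidine carbon. No hydrogen moves in the drawing, the ketone oxygen stays on C7, and both nitrogens stay on C8. At the saddle point, the reacting atoms C5, C6, C7 and C8 form a ring of four atoms.

Both barriers are electronic energies in the gas phase, counted from the separated molecules, on geometries from B3LYP-D3(BJ)/def2-SVP. From B3LYP/def2-SVP to B3LYP-D3(BJ)/def2-SVP this step's barrier goes from 67.8 kcal/mol to 60.4 kcal/mol: by -7.4 kcal/mol. Over 189 steps of the class, computed alike, that change has a median of -7.1 kcal/mol; its middle eight tenths run from -8.6 kcal/mol to -5.6 kcal/mol: this step lies inside that span. In eight of ten or more of these steps the class's median, added to the barrier at B3LYP/def2-SVP, gave the barrier at B3LYP-D3(BJ)/def2-SVP to within 1.5 kcal/mol: on a next step of the class computed alike allow for that much. This step's own sum, 60.7 kcal/mol, misses its barrier at B3LYP-D3(BJ)/def2-SVP by 0.3 kcal/mol: within the allowance; without the median added the miss is 7.4 kcal/mol; this step is one of the 189 steps counted.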